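`CC(C)C[C:3]1=[C:2](C)[CH2:8][N:9]=[N:5][CH2:4]1`

An isobutyl group sits on C3 and a methyl group on C2, and these two carbons share the ring double bond of `CC(C)C[C:3]1=[C:2](C)[CH2:8][N:9]=[N:5][CH2:4]1`. C3 carries the methylene carbon C4, and C2 carries the methylene carbon C8. C4 is bonded to N5 and C8 to N9, and N5 and N9 share a double bond. The ring has six atoms.

What happens to these atoms? The step as drawn is `CC(C)C[C:3]1=[C:2](C)[CH2:8][N:9]=[N:5][CH2:4]1>>CC(C)C[C:3]([C:2](C)=[CH2:8])=[CH2:4].[N:5]#[N:9]`. As drawn, from left to right, this step is a retro-Diels-Alder loss of dinitrogen from a 3,6-dihydropyridazine to a diene. C4-N5 and C8-N9 break, C3-C2 drops to a single bond, C4-C3 and C2-C8 rise to double bonds, and N5-N9 rises to a triple bond. The two nitrogens leave as dinitrogen.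

How far down should the step go? The forecaster reasoned that dinitrogen was an exceptionally stable fragment. It reasoned that the cis azo group in the ring would place the starting material relatively high. The methyl and isobutyl groups should stabilize the new double bonds somewhat. The forecaster expected a strongly downhill reaction.

How high should the barrier be? The forecaster pictured both carbon-nitrogen bonds stretching considerably on the way to the saddle point. The ring would have to flatten. The cis azo group should help, and the alkyl groups should ease the barrier modestly. It assumed that such cyclic azo compounds would lose dinitrogen under moderate heating.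

What does the calculation say about that climb? Unless something else is named, an energy here is an electronic energy at ωB97M-V/def2-TZVP on geometries from B3LYP-D3(BJ)/def2-SVP in the gas phase, and a barrier is counted from the reactant at its lowest located minimum. The step has to clear a 15.6 kcal/mol barrier in electronic energy above the reactant at its lowest located minimum at ωB97M-V/def2-TZVP//B3LYP-D3(BJ)/def2-SVP in the gas phase. The blind forecast of 32.0 kcal/mol for the barrier in electronic energy above the reactant at its lowest located minimum at ωB97M-V/def2-TZVP//B3LYP-D3(BJ)/def2-SVP in the gas phase lies 16.4 kcal/mol over the calculated value.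

Does that number stay put when the level of theory changes? With the saddle point and the minima on both sides kept as optimised at B3LYP-D3(BJ)/def2-SVP, the barrier in electronic energy above the reactant at its lowest located minimum in the gas phase comes to 12.8 kcal/mol at B3LYP-D3(BJ)/def2-SVP, 11.7 kcal/mol at B3LYP-D3(BJ)/6-31G(d), 14.5 kcal/mol at M06-2X/6-311+G(d,p), 14.5 kcal/mol at M06-2X/def2-TZVP and 15.6 kcal/mol at ωB97M-V/def2-TZVP. Two shifts come with these numbers. Going from B3LYP-D3(BJ)/def2-SVP to M06-2X/6-311+G(d,p)//B3LYP-D3(BJ)/def2-SVP, in electronic energy in the gas phase, raises the barrier, counted from the reactant at its lowest located minimum, by 1.8 kcal/mol. Beside it, going from B3LYP-D3(BJ)/def2-SVP to M06-2X/def2-TZVP//B3LYP-D3(BJ)/def2-SVP, in electronic energy in the gas phase, raises the barrier, counted from the reactant at its lowest located minimum, by 1.7 kcal/mol.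

What does a continuum around the molecule do to the climb? Going from the gas phase to a conductor-like polarizable continuum model of toluene at B3LYP-D3(BJ)/def2-SVP, in electronic energy, raises the barrier, counted from the reactant at its lowest located minimum, by 1.2 kcal/mol. Next, going from the gas phase to the SMD (solvation model based on density) continuum model of toluene at B3LYP-D3(BJ)/def2-SVP, in electronic energy, raises the barrier, counted from the reactant at its lowest located minimum, by 1.7 kcal/mol. A third model follows: going from the gas phase to a conductor-like polarizable continuum model of acetonitrile at B3LYP-D3(BJ)/def2-SVP, in electronic energy, raises the barrier, counted from the reactant at its lowest located minimum, by 2.2 kcal/mol. The last case is this: going from the gas phase to the SMD (solvation model based on density) continuum model of acetonitrile at B3LYP-D3(BJ)/def2-SVP, in electronic energy, raises the barrier, counted from the reactant at its lowest located minimum, by 2.9 kcal/mol.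

Where does the step lead? The geometry's own level gives a reaction energy of -31.0 kcal/mol in electronic energy between the minima at the two ends of the path at B3LYP-D3(BJ)/def2-SVP in the gas phase. The path ends with a reaction energy of -36.3 kcal/mol in electronic energy between the minima at the two ends of the path at ωB97M-V/def2-TZVP//B3LYP-D3(BJ)/def2-SVP in the gas phase. The separated products show a reaction energy of -34.6 kcal/mol in electronic energy between the separate, relaxed molecules of the two sides at ωB97M-V/def2-TZVP//B3LYP-D3(BJ)/def2-SVP in the gas phase. The blind forecast of -45.0 kcal/mol for the reaction energy in electronic energy between the separate, relaxed molecules of the two sides at ωB97M-V/def2-TZVP//B3LYP-D3(BJ)/def2-SVP in the gas phase lies 10.4 kcal/mol under the calculated value.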